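I start at the reactant end, with two separate molecules and every bond still as drawn. Here is the reaction: `FC(F)(F)c1ccc([N:3]=[N+:4]=[N-:8])cc1.CS(=O)(=O)[C:6]#[N:9]>>CS(=O)(=O)[c:6]1[n:3](-c2ccc(C(F)(F)F)cc2)[n:4][n:8][n:9]1`.

As drawn, from left to right, this step is a 1,3-dipolar cycloaddition of an organic azide to a nitrile.

I read the left side atom by atom. The azide is a chain of three nitrogens: N3, N4, N8. N4 carries the formal plus charge and N8 the formal minus charge. N3 is bonded to a benzene ring, and the trifluoromethyl group stands para to it on that ring. The partner has C6 triply bonded to N9. C6 also carries the sulfur of the methylsulfonyl group. The sulfur bears two oxygens and a methyl group. The two molecules share no bond at this end.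

Now the right side. N3 is bonded to C6. N8 is bonded to N9. Those are the two bonds that form: N3-C6 and N8-N9. The product holds one new five-membered ring. Its atoms, in order round the ring, are C6, N3, N4, N8 and N9. Three of them come from the azide and two from the partner. The aryl group stays on N3 and the methylsulfonyl group stays on C6. Every atom of both molecules ends up in the one product.

Now I fix my terms. The level is B3LYP-D3(BJ)/def2-SVP in the gas phase and the energies are given in electronic energy, unless something else is named; a barrier is counted from the complex of the two partners. By bond order is meant the Wiberg bond order in the IAO basis.

I take the two pairs, N3 with C6 and N8 with N9, at a point on the climb. At 23% of the stretch of the path in which the bonds change the electronic energy at B3LYP-D3(BJ)/def2-SVP in the gas phase is 14.6 kcal/mol above the complex of the two partners, with N3-C6 at 2.12 Å (bond order 0.21), N8-N9 at 2.39 Å (0.12).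

Where does the transition state lie? The transition state lies at 43% of the stretch of the path in which the bonds change.

How high does it stand? The climb comes out as an 18.5 kcal/mol barrier in electronic energy above the complex of the two partners at B3LYP-D3(BJ)/def2-SVP in the gas phase. Beside it stands a 22.8 kcal/mol barrier in electronic energy above the complex of the two partners at ωB97M-V/def2-TZVP//B3LYP-D3(BJ)/def2-SVP in the gas phase.

The path runs in one stage.

How far have the two forming bonds come at the transition state, by bond order? The two forming bonds have made 29% of their change in bond order at the transition state, on average: by that measure (under 40% early, over 60% late) it is early; where it lies on the way, in per cent of the stretch, is another measure.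

I now take N3-C6 and N8-N9 at a point down the other side. At 97% of the stretch of the path in which the bonds change the electronic energy at B3LYP-D3(BJ)/def2-SVP in the gas phase is 20.7 kcal/mol below the complex of the two partners, with N3-C6 at 1.40 Å (bond order 1.18), N8-N9 at 1.46 Å (1.16).

Next, the point at 97% of that stretch is not the path's end: its energy stands 8.2 kcal/mol above the minimum at the product end of the path. The calculation gives a reaction energy of -28.9 kcal/mol in electronic energy between the minima at the two ends of the path at B3LYP-D3(BJ)/def2-SVP in the gas phase.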